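The first thought on seeing `Nc1ncc([S@+]([O-])c2c[n:4]c3ccccc3n2)s1.C(=C)[CH2:7][Br:5]>>C=C[CH2:7][n+:4]1cc([S@@+]([O-])c2cnc(N)s2)nc2ccccc21.[Br-:5]` concerns charge: two neutral molecules stand on the left, a cation and a bromide anion on the right. The drawing shows a displacement of halide from an alkyl halide by the ring nitrogen of a pyridine-type heteroarene. The forecaster reasoned that nothing would stabilise the growing separation of charge between the partners. The allylic carbon C7 should offer some help, because the neighbouring double bond would overlap with the forming and breaking bonds. Bromide should also be a good leaving group. The forecaster judged the attacking nitrogen to be the less favourable part. N4 should be a weak base since the second ring nitrogen would withdraw electron density, and the sulfinyl group should pull further. The size and polarisability of the substrate should help to stabilise the charge-separated transition state. The polar sulfoxide might also interact electrostatically with the developing bromide. The forecaster argued that attraction between the two partners should offset part of the intrinsic cost. The forecaster concluded that the barrier should exceed that of a simple pyridine because of the weaker nucleophile, and that allylic and polarisability effects should reduce it. For the geometry, a late transition state was expected. The carbon-bromine bond should be strongly stretched, and the new bond should be largely formed but longer than in the product.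

OrbMol v2 (a neural network potential) produced both geometries and energies. For all that follows, values are gas-phase electronic energy, counted from the separate molecules, if nothing else is said. How high is the climb? The calculation gives a barrier of 32.5 kcal/mol, and the blind guess of 22.0 kcal/mol for the barrier was 10.5 kcal/mol too low. The path was followed from a single starting conformer.

Now the structure of the saddle point. Wiberg bond orders and charges were computed with GFN2-xTB. The three reacting atoms form an angle N4-C7-Br5 of 170° in the transition structure. In this structure, the substrate has given up charge at the saddle point, and the allyl bromide has taken up charge at the saddle point. The two changing bonds carry a C7-Br5 bond order of 0.29 in the transition structure and an N4-C7 bond order of 0.51.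

C7-Br5 breaks in this step. The allyl bromide has a C7-Br5 length of 1.96 Å at the path's reactant end. The computed saddle point shows C7-Br5 at 2.62 Å in the transition state. The guess of 2.50 Å for C7-Br5 turned out 0.12 Å too short.

N4-C7 forms in this step. The cation has N4-C7 at 1.48 Å at the path's end. The saddle point shows an N4-C7 length of 1.86 Å at the saddle point, and the guess of 2.00 Å for N4-C7 proved 0.14 Å too long. The potential was fitted to ωB97M-V in def2-TZVPD.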